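`[H]/N=[CH:2]\[C:3](N)=[C:4](\C)[CH:8]=O`

A: Begin with the ring in which the bonds change. At the saddle point the reacting atoms C2, C3, C4 and C8 form a ring of four atoms. The starting molecule is `[H]/N=[CH:2]\[C:3](N)=[C:4](\C)[CH:8]=O`.

B: Read the connections for me.

A: C2 is the imine carbon and it is bonded to C3. C3 bears the amino group and is doubly bonded to C4. C4 bears the methyl group and the aldehyde carbon C8. So the chain runs C2, C3, C4, C8, and its two ends are unbonded in the reactant.

B: And the products?

A: Two fragments, `C[C:4]#[C:3]N` and `[H]/N=[CH:2]\[CH:8]=O`. C8-C2 forms. C3-C2 breaks, and C4-C8 breaks. That leaves C3 and C4 joined by a triple bond as drawn in the amino alkyne, while the imine carbon and the aldehyde carbon sit next to each other in the other fragment.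

B: So the two end groups leave the central pair of carbons and join each other, all in the same step. Where were the geometries found?

A: The saddle point and the minima on both sides were optimised at B3LYP-D3(BJ)/def2-SVP. Every other level is a single point on those geometries.

B: Then the open questions are these. How high is the barrier of this step? How much does the number move when the level changes? What does the dispersion term do to it?

A: The convention comes before any energy: what follows is electronic energy at B3LYP-D3(BJ)/def2-SVP in the gas phase wherever nothing else is named, with each barrier counted from the minimum at the reactant end of the path.

B: Start with the geometry's own level.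

A: There the calculation gives a 95.4 kcal/mol barrier in electronic energy above the minimum at the reactant end of the path at B3LYP-D3(BJ)/def2-SVP in the gas phase.

B: Now the same name with the dispersion term left out.

A: For that the calculation gives a 94.8 kcal/mol barrier in electronic energy above the minimum at the reactant end of the path at B3LYP/def2-SVP//B3LYP-D3(BJ)/def2-SVP in the gas phase.

B: What do the two remaining levels give?

A: The calculation gives a 91.8 kcal/mol barrier in electronic energy above the minimum at the reactant end of the path at M06-2X/def2-TZVP//B3LYP-D3(BJ)/def2-SVP in the gas phase. Next to it the calculation gives a 92.0 kcal/mol barrier in electronic energy above the minimum at the reactant end of the path at ωB97M-V/def2-TZVP//B3LYP-D3(BJ)/def2-SVP in the gas phase.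

B: What about the energy between the two ends of the path?

A: In the same order of levels, the calculation gives a 47.8 kcal/mol reaction energy in electronic energy between the minima at the two ends of the path at B3LYP-D3(BJ)/def2-SVP in the gas phase, and then a 46.2 kcal/mol reaction energy in electronic energy between the minima at the two ends of the path at B3LYP/def2-SVP//B3LYP-D3(BJ)/def2-SVP in the gas phase. The remaining two levels give a 40.3 kcal/mol reaction energy in electronic energy between the minima at the two ends of the path at M06-2X/def2-TZVP//B3LYP-D3(BJ)/def2-SVP in the gas phase and a 42.7 kcal/mol reaction energy in electronic energy between the minima at the two ends of the path at ωB97M-V/def2-TZVP//B3LYP-D3(BJ)/def2-SVP in the gas phase.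

B: Now the shifts of the barrier against the geometry's own level. Dispersion to begin with?

A: According to the calculation, at B3LYP-D3(BJ)/def2-SVP, in electronic energy, the D3(BJ) dispersion term moves the barrier, counted from the minimum at the reactant end of the path, by 0.6 kcal/mol, which counts as about the same.

B: And the change of level?

A: As the calculation has it, going from B3LYP-D3(BJ)/def2-SVP to M06-2X/def2-TZVP//B3LYP-D3(BJ)/def2-SVP, in electronic energy in the gas phase, lowers the barrier, counted from the minimum at the reactant end of the path, by 3.6 kcal/mol.

B: And the remaining one?

A: As the calculation has it, going from B3LYP-D3(BJ)/def2-SVP to ωB97M-V/def2-TZVP//B3LYP-D3(BJ)/def2-SVP, in electronic energy in the gas phase, lowers the barrier, counted from the minimum at the reactant end of the path, by 3.4 kcal/mol.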